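`C[C:4](C)(/[CH:5]=[CH:6]/c1cccc([N+](=O)[O-])c1)[S:2][C:9]#[N:8]>>C[C:4](C)=[CH:5][C@@H:6](c1cccc([N+](=O)[O-])c1)[N:8]=[C:9]=[S:2]`

`C[C:4](C)(/[CH:5]=[CH:6]/c1c(F)c(F)c(F)c(F)c1F)[S:2][C:9]#[N:8]>>C[C:4](C)=[CH:5][C@@H:6](c1c(F)c(F)c(F)c(F)c1F)[N:8]=[C:9]=[S:2]`

The two reactions shown share their class: either one, taken from left to right as drawn, is a [3,3]-sigmatropic rearrangement of an allylic cyanate or thiocyanate to an isocyanate or isothiocyanate.

Swap one group and you have the other reaction: the 3-nitrophenyl member has a 3-nitrophenyl ring on C6 where the pentafluorophenyl member has a pentafluorophenyl ring. On the left-hand side of each reaction stands an allylic thiocyanate. C4 carries two methyl groups, C5 and the sulfur S2; S2 is tied to C9, and C9 ends in a triple bond to the nitrogen N8. C5 and C6 share a double bond. On the right-hand side stands an allylic isothiocyanate: N8 sits on C6, and the chain N8, C9, S2 runs as two double bonds in a row, ending at a sulfur with no other partner.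

The right-hand side has a new bond, N8-C6, that the left-hand side lacks, and S2-C4 is gone. C4-C5 rises to a double bond and C5-C6 drops to a single bond. C9-S2 rises to a double bond, and N8-C9, triple on the left, is double on the right.

The changed ring is attached directly to C6 on both sides, so it stands on an atom whose bonds change. On the left-hand side that atom is an alkene carbon; on the right-hand side it is a carbon bearing N8, C5 and one hydrogen.

The same structures, those optimised at B3LYP-D3(BJ)/def2-SVP, are used at both levels; a difference of 1.0 kcal/mol or less is too close to call; above that, the lower reaction energy is the more negative or less positive one; neither the kind of energy nor the medium changes: each number is an electronic reaction energy in the gas phase; either member's reaction energy is a difference between the reactant and the product, each at its lowest located minimum: right-hand side less left-hand side.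

At M06-2X/def2-TZVP, -2.4 kcal/mol is computed as the reaction energy of the 3-nitrophenyl member, -1.3 kcal/mol as that of the pentafluorophenyl member, so that the 3-nitrophenyl member lies 1.1 kcal/mol lower.

At ωB97M-V/def2-TZVP the 3-nitrophenyl member shows a reaction energy of -1.7 kcal/mol, the pentafluorophenyl member one of -0.8 kcal/mol: too close to call, the difference being 0.9 kcal/mol.

Run the pentafluorophenyl member's reaction forwards and the 3-nitrophenyl member's backwards, on paper: the energy of that exchange is the pentafluorophenyl member's reaction energy less the 3-nitrophenyl member's.

On going from M06-2X/def2-TZVP to ωB97M-V/def2-TZVP the reaction energy of the 3-nitrophenyl member shifts by +0.7 kcal/mol, the one of the pentafluorophenyl member by +0.5 kcal/mol; the difference was +1.1 kcal/mol and becomes +0.9 kcal/mol: a change of 0.2 kcal/mol.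

Within the class (212 counted pairs from 155 reactions), 0.4 kcal/mol is the median size of a difference's change, 1.6 kcal/mol that of a reaction energy's shift; in eight pairs out of ten the change is 0.7 kcal/mol or less; ranking is possible at M06-2X/def2-TZVP for 150 pairs: at ωB97M-V/def2-TZVP the ranking comes out the same in 143, opposite in none, too close to call in 7; the pairs counted for the class include this pair.

Looking ahead to the next pair of this class, carry the difference at M06-2X/def2-TZVP over unchanged; eight times out of ten the difference at ωB97M-V/def2-TZVP lies within 0.7 kcal/mol of that; the lower member stays the lower in 143 of 150 pairs that can be ranked; a difference changes by 0.4 kcal/mol in the median, a reaction energy on its own shifts by 1.6 kcal/mol: at least twice as much; whether either level is right in itself, these counts do not say.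

For this pair the rule is off by 0.2 kcal/mol, a miss within the 0.7 kcal/mol that covers eight pairs in ten; the ranking that can be given at M06-2X/def2-TZVP, with the 3-nitrophenyl member lower, is too close to call at ωB97M-V/def2-TZVP.

How often such an estimate holds was counted on some computed cases of the class; for further cases it may hold less often.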